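The forecaster thought first of the bond shared by the two small rings of `CC12OC1C2C=O`. In the labelled drawing, `C[C:2]12O[CH:4]1[CH:8]2[CH:6]=O`, C2 carries the methyl group and is joined to the ring oxygen, to C4 and to C8. C4 is joined to the same oxygen and to C8. C8 bears the formyl carbon C6. In the product, `C[C:2]1=[CH:8][CH:4]([CH:6]=O)O1`, the formyl group stands on C4, and a four-membered ring of the oxygen, C2, C8 and C4 remains, with a double bond drawn from C2 to C8. Read off the two drawings, C2-C4 breaks, C8-C6 breaks, C4-C6 forms, and C2-C8 rises to a double bond.

The forecaster reasoned that C2-C4 would be the weak point of the molecule. It pictured C4 taking on positive character as that bond stretched, with the neighbouring oxygen expected to support it. The formyl carbon was then expected to slide from C8 across to C4 as a bridging group, and the forecaster thought that its carbonyl group would let it hold on to both carbons at once. The forecaster argued that a large release of energy should pull the saddle point away from the product side. It reasoned as well that the shared bond would have to give way to a large degree before the shift could proceed, so a saddle point close to the reactant was not expected either. The forecaster concluded that the transition state would be central. The migrating carbon was expected to bridge C8 and C4 almost evenly at stretched distances, with the new bond guessed to be the slightly longer of the two. For the barrier, the forecaster assumed that the weakness of the shared bond, the help of the oxygen and the bridging of the formyl group would each make the shift cheaper, and it expected a moderate height.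

The geometry comes before the energies. In the optimised saddle point the reacting atoms form a ring of four atoms, and the structure has a single imaginary frequency of 368i cm-1. The migrating carbon starts from C8-C6 measuring 1.49 Å at the reactant end of the path, and the saddle point has C8-C6 measuring 1.59 Å at the transition state. The forecast of 1.95 Å for C8-C6 is 0.36 Å longer than the calculated value. On the other side of the bridge the calculation finds C4-C6 measuring 1.67 Å, on the way to C4-C6 measuring 1.51 Å at the product end of the path. For this new bond, the blind forecast of 2.05 Å for C4-C6 at the transition state is 0.38 Å longer than the calculated value. The shared bond of the bicycle goes from C2-C4 measuring 1.41 Å at the reactant end of the path to C2-C4 measuring 1.61 Å at the transition state.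

How far each bond has come is a matter of bond orders, and bond orders are Wiberg bond orders in the IAO basis and charges are IAO charges. By that count C4-C6 has made 68% of its change in bond order at the transition state, while C2-C4 has made 39% of its change in bond order. For the bond that releases the formyl group, C8-C6 has made 20% of its change in bond order. The fourth of the changing bonds appears as C2-C8 with a bond order of 1.24. In the imaginary mode, C4-C6 makes up 61% of the stretching of the three forming and breaking bonds in the imaginary mode. As to the sequence, along the path C2-C4 lags behind C4-C6, and along the path C8-C6 lags behind C4-C6. The forecaster's guess that the shared bond would largely give way before the shift could proceed does not hold. Along the path the bonds change in one stage, and the computed structure carries a synchronicity of 0.70 at the transition state. On average the three forming and breaking bonds stand at 42% of their change in bond order at the transition state. Regarding the place of the saddle point on the path, the blind forecast that the transition state would be central holds: this is a central transition state.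

The energies remain, and their convention needs stating once: what follows is electronic energy at B3LYP-D3(BJ)/def2-SVP in the gas phase wherever nothing else is named, with each barrier counted from the minimum at the reactant end of the path. The step as a whole has a reaction energy in electronic energy between the minima at the two ends of the path at B3LYP-D3(BJ)/def2-SVP in the gas phase that comes to -31.3 kcal/mol. Two single-point levels were applied to the same geometries. One of them yields a barrier in electronic energy above the minimum at the reactant end of the path at M06-2X/def2-TZVP//B3LYP-D3(BJ)/def2-SVP in the gas phase that comes to 35.9 kcal/mol. The other yields a barrier in electronic energy above the minimum at the reactant end of the path at ωB97M-V/def2-TZVP//B3LYP-D3(BJ)/def2-SVP in the gas phase that comes to 36.7 kcal/mol. At the level of the geometry itself the molecule faces a barrier in electronic energy above the minimum at the reactant end of the path at B3LYP-D3(BJ)/def2-SVP in the gas phase that comes to 40.4 kcal/mol. Against that number, the blind forecast of 24.0 kcal/mol for the barrier in electronic energy above the minimum at the reactant end of the path at B3LYP-D3(BJ)/def2-SVP in the gas phase lies 16.4 kcal/mol under the calculated value.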